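`C[S@H+:1][Si-:6](c1cccc(F)c1)c1cccc(F)c1`

On the left side of the reaction, sulfur S1 carries a methyl group and the hydrogen H1, and its neighbour Si6 carries two aryl rings, each a benzene ring with one fluorine meta to silicon: `C[S@H+:1][Si-:6](c1cccc(F)c1)c1cccc(F)c1>>C[S:1][SiH:6](c1cccc(F)c1)c1cccc(F)c1`. The step drawn here, read from left to right, is a shift of a hydrogen from sulfur to silicon in the Lewis adduct of a silylene with a single thiol molecule, the second half of the insertion into the S-H bond, computed in the gas phase.

The reactant is overall neutral and bears two formal charges, plus on S1 and minus on Si6. S1 has three bonds, to the methyl carbon, to H1 and to Si6, as well as one lone pair, and the drawing marks it as a stereocentre. Si6 also has three bonds, to S1 and to the ipso carbon of each aryl ring, as well as one lone pair. The product is a neutral silane with no formal charge on any atom. Its S1 has two bonds, to the methyl carbon and to Si6, and two lone pairs. Its Si6 has four bonds, to S1, to the former H1 and to the two ipso carbons, and no lone pair. One bond is new on the product side, Si6-H1, and one is gone, S1-H1. H1 passes from S1 to Si6, and the atom that receives it is the direct neighbour of the atom that gives it up. In the electron count between the two drawings, Si6 gives up its lone pair and S1 acquires a second one.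

Electronic energies in the gas phase are used throughout; one set of geometries, optimised at B3LYP-D3(BJ)/def2-SVP, serves both levels; by reaction energy is meant the difference between the reactant and the product, each at its lowest located minimum. This step's reaction energy is -46.8 kcal/mol at B3LYP-D3(BJ)/def2-SVP and -49.2 kcal/mol at ωB97M-V/def2-TZVP: a shift of -2.4 kcal/mol. For this class (141 counted steps), the median shift is -1.7 kcal/mol, with eight of ten between -2.5 kcal/mol and -0.9 kcal/mol; among those counted, this step lies inside that span. For a further step of this class, take 1.7 kcal/mol off the value at B3LYP-D3(BJ)/def2-SVP, and the result estimates that step's reaction energy at ωB97M-V/def2-TZVP, with a margin of 0.8 kcal/mol, as far as that span reaches from the median; such a margin covers the move from one level to the other and says nothing of the error left at the second. For this step the rule yields -46.8 kcal/mol less 1.7 kcal/mol, that is -48.5 kcal/mol, against -49.2 kcal/mol at ωB97M-V/def2-TZVP, 0.7 kcal/mol away, inside the margin; the rule aside, 2.4 kcal/mol separates the value at B3LYP-D3(BJ)/def2-SVP from the value at ωB97M-V/def2-TZVP.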